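`COC(=O)C[CH2:7][c:8]1[n:4][o:2][c:9](=O)[o:1]1`

C7-N4 is the bond to form, and C7-C8, N4-O2 and C9-O1 are the bonds to break, as drawn in `COC(=O)C[CH2:7][c:8]1[n:4][o:2][c:9](=O)[o:1]1>>COC(=O)C[CH2:7][N:4]=[C:8]=[O:1].O=[C:9]=[O:2]`. As drawn, from left to right, this step is a loss of carbon dioxide from a dioxazolone to an isocyanate (the Lossen type).

The left side is one molecule, `COC(=O)C[CH2:7][c:8]1[n:4][o:2][c:9](=O)[o:1]1`: a methyl ester with a chain of two methylene groups running from its carbonyl carbon to a five-membered ring. The ring consists of C8, N4, O2, C9 and O1, and C9 also carries a carbonyl oxygen outside the ring. C7 is the chain's methylene on the ring, bonded to C8. It carries two hydrogens, and its other neighbour is the methylene next to the ester carbonyl. The right side has two molecules. One is `COC(=O)C[CH2:7][N:4]=[C:8]=[O:1]`, a methyl ester whose chain ends in N4, with N4 bonded to C7 and to C8, and C8 bonded to O1. The other is carbon dioxide, `O=[C:9]=[O:2]`, built from C9, O2 and the carbonyl oxygen of the ring. C7-N4 is the one new bond: C7 passes from C8 to N4. C7-C8 is lost. N4-O2 and C9-O1 break, and these two breaks open the ring on both sides. C8-O1 rises to a double bond, and O2-C9 rises to a double bond.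

One set of geometries, optimised at B3LYP-D3(BJ)/def2-SVP, serves both levels; all energies are electronic energies in the gas phase; reaction energies are differences between the separate, relaxed molecules of the two sides. From B3LYP-D3(BJ)/def2-SVP to ωB97M-V/def2-TZVP this step's reaction energy goes from -39.3 kcal/mol to -36.0 kcal/mol, a shift of +3.3 kcal/mol. Among the 256 steps counted for this class, the shift has a median of +3.1 kcal/mol, eight of ten from +2.8 kcal/mol to +3.5 kcal/mol; among those counted, this step lies inside that span. As to a further step of the class, the estimate of the reaction energy at ωB97M-V/def2-TZVP is the value at B3LYP-D3(BJ)/def2-SVP plus 3.1 kcal/mol; the margin is 0.4 kcal/mol, that span's farthest reach from its median; that margin is on the change of level alone. On this step: -39.3 kcal/mol plus 3.1 kcal/mol gives -36.2 kcal/mol; the value computed at ωB97M-V/def2-TZVP is -36.0 kcal/mol, a gap of 0.2 kcal/mol, inside the margin.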